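Look at what is drawn before anything else: `Clc1cccc([C:7]#[CH:1])c1.C1CO[BH:6]O1>>Clc1cccc([C:7](=[CH2:1])[B:6]2OCCO2)c1`. What stands on the two carbons of the triple bond? C7 carries the aromatic ring, and the chlorine on that ring stands meta to this link. C1 is the terminal carbon and carries its own hydrogen. And on the other molecule? B6 carries H6 and two ring oxygens. That ring has five members: boron, two oxygens and two carbons.

Now read across the arrow. C7-B6 forms, C1-H6 forms and B6-H6 breaks. C7-C1 is drawn triple on the left and double on the right. On the right, C7 holds both rings and C1 is a methylene end. As drawn, from left to right, this step is a hydroboration of an alkyne by a free monomeric borane, boron and hydrogen adding to one side over four centres.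

Where do the structures behind the numbers come from? The saddle point and the minima on both sides were optimised at B3LYP-D3(BJ)/def2-SVP, and every other level here is a single point on those geometries. You have two open questions. How high is the barrier at each level? And how far does the number shift from one level to the next on these same structures?

The setting, unless another is named: electronic energy, B3LYP-D3(BJ)/def2-SVP, the gas phase, with a barrier measured from the separated molecules.

Take the shifts before the barriers themselves, one level at a time. Your first stop is the other level with the same functional name: set against B3LYP-D3(BJ)/def2-SVP, B3LYP/6-31G(d)//B3LYP-D3(BJ)/def2-SVP raises the barrier, counted from the separated molecules, by 9.2 kcal/mol (this shift includes the effect of dropping the dispersion correction); both barriers are in electronic energy in the gas phase. Now change the functional name and keep the basis set of the geometry's level, and you reach the second case: set against B3LYP-D3(BJ)/def2-SVP, ωB97X-D/def2-SVP//B3LYP-D3(BJ)/def2-SVP lowers the barrier, counted from the separated molecules, by 1.6 kcal/mol; both barriers are in electronic energy in the gas phase. What about a level that differs from both of these in functional and in basis set? Here, set against B3LYP-D3(BJ)/def2-SVP, ωB97M-V/def2-TZVP//B3LYP-D3(BJ)/def2-SVP raises the barrier, counted from the separated molecules, by 3.5 kcal/mol; both barriers are in electronic energy in the gas phase.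

Now for the barriers themselves, in the same order of levels. Your starting point is a barrier that comes to 30.7 kcal/mol in electronic energy above the separated molecules at B3LYP-D3(BJ)/def2-SVP in the gas phase. Your first stop then shows a barrier that comes to 39.9 kcal/mol in electronic energy above the separated molecules at B3LYP/6-31G(d)//B3LYP-D3(BJ)/def2-SVP in the gas phase. The second case has a barrier that comes to 29.1 kcal/mol in electronic energy above the separated molecules at ωB97X-D/def2-SVP//B3LYP-D3(BJ)/def2-SVP in the gas phase. The calculation closes the series with a barrier that comes to 34.2 kcal/mol in electronic energy above the separated molecules at ωB97M-V/def2-TZVP//B3LYP-D3(BJ)/def2-SVP in the gas phase.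

What separates the two sides of the arrow? Go through the same levels once more. You begin with a reaction energy that comes to -51.5 kcal/mol in electronic energy between the separate, relaxed molecules of the two sides at B3LYP-D3(BJ)/def2-SVP in the gas phase. Next comes a reaction energy that comes to -46.0 kcal/mol in electronic energy between the separate, relaxed molecules of the two sides at B3LYP/6-31G(d)//B3LYP-D3(BJ)/def2-SVP in the gas phase. After that you read a reaction energy that comes to -53.5 kcal/mol in electronic energy between the separate, relaxed molecules of the two sides at ωB97X-D/def2-SVP//B3LYP-D3(BJ)/def2-SVP in the gas phase. The series ends on a reaction energy that comes to -48.4 kcal/mol in electronic energy between the separate, relaxed molecules of the two sides at ωB97M-V/def2-TZVP//B3LYP-D3(BJ)/def2-SVP in the gas phase.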